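Let us start with the bonds that change in `C[C:5]1(C)[C:7](=O)[CH:2]=[C:3]1[N+](=O)[O-]>>C[C:5](C)=[C:3]([N+](=O)[O-])[CH:2]=[C:7]=O`: C7-C5, C7-C2, C3-C5 and C2-C3. C7-C5 breaks. C7-C2 rises to a double bond, C3-C5 rises to a double bond, and C2-C3 drops to a single bond. C5 carries the two methyl groups, C3 carries the nitro group, and C7 carries the carbonyl oxygen. The drawn reactant has a four-membered ring, and the drawn product has none.

The step drawn here, read from left to right, is an electrocyclic ring opening of a cyclobutenone to a vinylketene.

How high is the barrier of this step? When we say "the barrier", which number do we write on the board? What happens to that number when we pass from one kind of energy to another? And what happens when we keep the geometries and change the level?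

We fix our terms now: unless something else is named, an energy here is an electronic energy at ωB97M-V/def2-TZVP on geometries from B3LYP-D3(BJ)/def2-SVP in the gas phase, and a barrier is counted from the reactant at its lowest located minimum. For this step the calculation gives a barrier in electronic energy above the reactant at its lowest located minimum at ωB97M-V/def2-TZVP//B3LYP-D3(BJ)/def2-SVP in the gas phase that comes to 28.8 kcal/mol.

Let us go through the kinds of energy in turn. Zero-point energy is the energy of vibration that a molecule retains even at absolute zero. With that term included, the step has a barrier in electronic energy with zero-point energy above the reactant at its lowest located minimum at ωB97M-V/def2-TZVP//B3LYP-D3(BJ)/def2-SVP in the gas phase that comes to 27.2 kcal/mol. We can also write this as a shift: going from electronic energy to electronic energy with zero-point energy at B3LYP-D3(BJ)/def2-SVP in the gas phase lowers the barrier, counted from the reactant at its lowest located minimum, by 1.6 kcal/mol.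

Enthalpy is next, and we write down a barrier in enthalpy above the reactant at its lowest located minimum at ωB97M-V/def2-TZVP//B3LYP-D3(BJ)/def2-SVP in the gas phase that comes to 27.2 kcal/mol. Free energy comes after it, and the board now carries a barrier in free energy (harmonic, 1 atm) above the reactant at its lowest located minimum at ωB97M-V/def2-TZVP//B3LYP-D3(BJ)/def2-SVP in the gas phase that comes to 27.3 kcal/mol. Treating the low modes after Grimme, we find a barrier in free energy (low modes after Grimme, 1 atm) above the reactant at its lowest located minimum at ωB97M-V/def2-TZVP//B3LYP-D3(BJ)/def2-SVP in the gas phase that comes to 27.2 kcal/mol.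

The standard state remains. The harmonic treatment has a barrier in free energy (harmonic, 1 M) above the reactant at its lowest located minimum at ωB97M-V/def2-TZVP//B3LYP-D3(BJ)/def2-SVP in the gas phase that comes to 27.3 kcal/mol. With the low modes after Grimme, we arrive at a barrier in free energy (low modes after Grimme, 1 M) above the reactant at its lowest located minimum at ωB97M-V/def2-TZVP//B3LYP-D3(BJ)/def2-SVP in the gas phase that comes to 27.2 kcal/mol.

Now we hold the structures fixed and turn to the level of theory. On the geometries optimised at B3LYP-D3(BJ)/def2-SVP, the saddle point's and those of the minima on both sides, the barrier in electronic energy above the reactant at its lowest located minimum in the gas phase comes to 24.6 kcal/mol at B3LYP-D3(BJ)/def2-SVP, 23.6 kcal/mol at B3LYP-D3(BJ)/def2-TZVP, 27.1 kcal/mol at PBE0-D3(BJ)/def2-SVP and 28.8 kcal/mol at ωB97M-V/def2-TZVP. We take two comparisons one at a time. In the first comparison, in electronic energy in the gas phase, the change from B3LYP-D3(BJ)/def2-SVP to B3LYP-D3(BJ)/def2-TZVP//B3LYP-D3(BJ)/def2-SVP moves the barrier, counted from the reactant at its lowest located minimum, by 1.0 kcal/mol, which counts as about the same. In the second, in electronic energy in the gas phase, the change from B3LYP-D3(BJ)/def2-SVP to PBE0-D3(BJ)/def2-SVP//B3LYP-D3(BJ)/def2-SVP raises the barrier, counted from the reactant at its lowest located minimum, by 2.5 kcal/mol.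

Where does the step lead? The step has a reaction energy in electronic energy between the minima at the two ends of the path at B3LYP-D3(BJ)/def2-SVP in the gas phase that comes to -7.7 kcal/mol. It also has a reaction energy in electronic energy between the minima at the two ends of the path at ωB97M-V/def2-TZVP//B3LYP-D3(BJ)/def2-SVP in the gas phase that comes to -4.0 kcal/mol.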